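On seeing the two structures, the forecaster pictured a ring closure between a four-carbon chain and a carbon-carbon double bond. Partner A is `C/[CH:9]=[CH:4]/[CH:1]=[CH:5]/OC`, which bears C1, C4, C5 and C9, and partner B is `N#C/[CH:8]=[CH:3]/Cl`, which bears C3 and C8. As drawn, C9-C8 forms and C5-C3 forms, and the product holds a ring of six atoms.

How high should the climb be? The forecaster reasoned that the methoxy group feeds electrons into its chain and that the cyano group pulls them out of the double bond. It thought that such a pairing should bring a barrier down. The forecaster argued that the strongest electron-giving end of the chain would be C9 and that the strongest electron-taking carbon would be C3. It reasoned that the bonds to be made do not join these two atoms, so the barrier should gain from the pairing only in part. The forecaster assumed that substituents on all four reacting ends would add something further to the cost.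

Which of the new bonds should be tighter at the saddle point? The forecaster reasoned that a bond made at C3 would push negative charge onto C8, next to the cyano group. It thought that the positive charge left on the chain would be spread over C1, C4 and C9, with some help from the methyl group. The forecaster concluded that C5-C3 should be the shorter contact and that C9-C8 should be the longer one. To the forecaster both distances should fall in the usual range for ring closures of this kind, so it expected a central transition state.

What does the optimised saddle point look like? The reacting atoms form a ring of six atoms in the exo shape, with a single imaginary frequency of 501i cm-1. At the methyl-bearing end the calculation finds C9-C8 measuring 2.26 Å at the transition state. The forecast of 2.32 Å for C9-C8 was 0.06 Å too long, which counts as a hit.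

At the methoxy-bearing end the same structure has C5-C3 measuring 2.16 Å. For this contact, the forecast of 2.20 Å for C5-C3 was 0.04 Å too long, which counts as a hit.

How much does the climb cost? Here a convention is needed: energies are given in electronic energy at ωB97M-V/def2-TZVP//B3LYP-D3(BJ)/def2-SVP in the gas phase, unless something else is named, and a barrier is counted from the separated molecules. The choice of functional matters for the number, and on the geometries optimised at B3LYP-D3(BJ)/def2-SVP, the saddle point's and those of the minima on both sides, the barrier in electronic energy above the separated molecules in the gas phase comes to 13.2 kcal/mol at B3LYP-D3(BJ)/def2-SVP, 13.0 kcal/mol at B3LYP-D3(BJ)/6-31G(d), 19.0 kcal/mol at M06-2X/def2-TZVP, 14.7 kcal/mol at PBE0-D3(BJ)/def2-TZVP and 19.4 kcal/mol at ωB97M-V/def2-TZVP. On the height of the climb, the blind forecast of 20.0 kcal/mol for the barrier in electronic energy above the separated molecules at ωB97M-V/def2-TZVP//B3LYP-D3(BJ)/def2-SVP in the gas phase was 0.6 kcal/mol too high, which counts as a hit.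

What lies on the far side? The ring closure ends with a reaction energy in electronic energy between the separate, relaxed molecules of the two sides at ωB97M-V/def2-TZVP//B3LYP-D3(BJ)/def2-SVP in the gas phase that comes to -42.0 kcal/mol.

How far have the new bonds come at the top? A word on the measures: the charges are IAO charges and the bond orders are of Wiberg's kind, in the IAO basis, at B3LYP-D3(BJ)/def2-SVP. By these measures, C9-C8 has covered 36% of the way to its product bond order at the transition state, and C5-C3 has covered 39% of the way to its product bond order. The overall figure is that on average the two forming bonds stand at 38% of their change in bond order. As to where the saddle point lies along the way, the blind forecast that the transition state would be central does not hold: this is an early transition state.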